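`COc1ccc([C:8]#[N+:3][CH2-:2])cc1.FC(F)C[C:9]#[CH:5]`

C8-C9 and C2-C5 are the two bonds to be made in `COc1ccc([C:8]#[N+:3][CH2-:2])cc1.FC(F)C[C:9]#[CH:5]>>COc1ccc([C:8]2=[N:3][CH2:2][CH:5]=[C:9]2CC(F)F)cc1`, and no bond is drawn as broken. The step drawn here, read from left to right, is a 1,3-dipolar cycloaddition of a nitrile ylide to an alkyne.

What does the ylide bring? In `[CH2-:2][N+:3]#[C:8]c1ccc(OC)cc1` the reacting part is a chain of three atoms: C8, N3 and C2. C8 carries a para-methoxyphenyl group and is joined by a triple bond to N3, which bears the formal positive charge. N3 is singly bonded to C2, a carbon with two hydrogens and the formal negative charge.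

What does the alkyne bring? In `[CH:5]#[C:9]CC(F)F` the triple bond joins C5 and C9. C5 is the terminal carbon and carries one hydrogen. C9 carries a methylene group, and that group leads on to a carbon bearing two fluorines and one hydrogen.

Which end meets which? As drawn, C8, the carbon with the aryl group, bonds to C9, the alkyne carbon with the fluorinated chain. C2 bonds to C5, the alkyne carbon with the hydrogen.

What is new in the product? `COc1ccc([C:8]2=[N:3][CH2:2][CH:5]=[C:9]2CC(F)F)cc1` is a neutral molecule with a five-membered ring made of C8, N3, C2, C5 and C9. The ring holds one carbon-nitrogen double bond, and C9-C5, a triple bond in the alkyne, stands here as a double bond. C2 is now a ring methylene carbon.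

Geometries from B3LYP-D3(BJ)/def2-SVP; on them electronic energies in the gas phase, barriers from the separated molecules. At B3LYP-D3(BJ)/def2-SVP this step's barrier is 4.6 kcal/mol, at ωB97M-V/def2-TZVP 7.3 kcal/mol: a move by +2.7 kcal/mol. For that change the class's median is +2.8 kcal/mol over 143 steps computed alike; eight of ten lie between +2.2 kcal/mol and +3.5 kcal/mol; this step lies inside that span. Take the barrier at B3LYP-D3(BJ)/def2-SVP of a next step computed alike and add the median of its class; the barrier at ωB97M-V/def2-TZVP should lie within 0.7 kcal/mol of that: in the class itself that held for eight of ten or more of the steps. Taken as it is, this step's barrier at B3LYP-D3(BJ)/def2-SVP misses the one at ωB97M-V/def2-TZVP by 2.7 kcal/mol; once the median is added the distance is 0.1 kcal/mol (the sum: 7.4 kcal/mol): within the allowance. This step belongs to the 143 steps counted.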